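`CC(=O)O[C@H]1C(C)(C)[C@H:8]2[C:5](=O)[O:4][C@@H:1]1[CH:3]=[CH:6]2`

Start with C8-C5 and C1-O4, the two bonds to be broken, in the reaction `CC(=O)O[C@H]1C(C)(C)[C@H:8]2[C:5](=O)[O:4][C@@H:1]1[CH:3]=[CH:6]2>>O=[C:5]=[O:4].CC(=O)O[C@H]1C(C)(C)[CH:8]=[CH:6][CH:3]=[CH:1]1`. The step drawn here, read from left to right, is a retro-Diels-Alder loss of carbon dioxide from the bicyclic adduct of a 2-pyrone and an alkene. The reactant `CC(=O)O[C@@H]1[C@H:1]2[CH:3]=[CH:6][C@H:8]([C:5](=O)[O:4]2)C1(C)C` is a bridged lactone, with three bridges joining the bridgehead carbons C8 and C1, each of which carries one hydrogen. One bridge is the lactone unit: C5, which carries the carbonyl oxygen, and O4, with C5 bonded to C8 and O4 bonded to C1. Another bridge is the alkene, in which C6 is bonded to C8 and C3 to C1, and each of these two carbons carries one hydrogen. The remaining bridge has two carbons: the one bonded to C8 carries two methyl groups, and the one bonded to C1 carries the acetate group and one hydrogen. The product side holds two molecules. One is `O=[C:5]=[O:4]`, carbon dioxide, built from C5, O4 and the carbonyl oxygen on C5. The other is `CC(=O)O[C@@H]1[CH:1]=[CH:3][CH:6]=[CH:8]C1(C)C`, a cyclohexadiene whose carbon ring has six members. C8-C5 breaks at one bridgehead and C1-O4 breaks at the other. O4-C5 rises to a double bond. C8-C6 rises to a double bond, C3-C1 rises to a double bond, and C6-C3 drops to a single bond. No two atoms that stand unbonded in the reactant are joined in the products. C8 and C1 are drawn as stereocentres in the reactant, and in the diene each is an alkene carbon. The comparison is of electronic energies in the gas phase; the two levels differ in how the energy is computed, not in the structures: the geometries are those of B3LYP-D3(BJ)/def2-SVP; a reaction energy is the difference between the separate, relaxed molecules of the two sides. The reaction energy of this step is -2.5 kcal/mol at M06-2X/def2-TZVP, -1.3 kcal/mol at ωB97M-V/def2-TZVP: a shift of +1.2 kcal/mol. Over 384 counted steps of this class, the shift has a median of +1.8 kcal/mol, eight of ten from +1.4 kcal/mol to +2.4 kcal/mol; among those counted, this step lies under that span. With a further step of this class in hand, the reaction energy at ωB97M-V/def2-TZVP is estimated as the one at M06-2X/def2-TZVP plus 1.8 kcal/mol, usually to within 0.6 kcal/mol, that span's farthest reach from its median; it is the shift's spread that the margin measures: how near either level comes to the true value is another matter. Applied to this step, the rule turns -2.5 kcal/mol into -0.7 kcal/mol (plus 1.8 kcal/mol), where ωB97M-V/def2-TZVP gives -1.3 kcal/mol, a gap of 0.6 kcal/mol, inside the margin; since the margin is the span's longer side, a step beyond the end nearer the median can still lie inside it.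

How often such an estimate holds was counted on some computed cases of the class; for further cases it may hold less often.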